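`Clc1ccccc1-c1cccc[n:4]1.[CH2:5]1[O:9][O:1]1`

The bonds you have to make and break are N4-O9, O9-O1 and O9-C5, and you read them off the step as drawn: `Clc1ccccc1-c1cccc[n:4]1.[CH2:5]1[O:9][O:1]1>>Clc1ccccc1-c1cccc[n+:4]1[O-:9].[CH2:5]=[O:1]`. The step drawn here, read from left to right, is an oxidation of a pyridine at nitrogen to its N-oxide by a dioxirane.

Look at the left side with me. What is `Clc1ccccc1-c1cccc[n:4]1`? It is a pyridine, a six-membered ring of five carbons and the nitrogen N4, and one of the two ring carbons bonded to N4 carries a benzene ring. That benzene ring has a chlorine on the carbon next to the link between the two rings. What sits at N4 itself? Just those two ring carbons, and the atom has no formal charge. Its partner `[CH2:5]1[O:9][O:1]1` is the dioxirane, a three-membered ring of C5, O9 and O1, in which C5 is a methylene carbon with two hydrogens. Each oxygen has two ring bonds, one to the other oxygen and one to C5.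

And the right side? You find two molecules again. In `[O-:9][n+:4]1ccccc1-c1ccccc1Cl`, the pyridine has the new bond N4-O9; N4 has a formal plus charge, and O9, bonded to N4 alone, a formal minus charge. Then `[CH2:5]=[O:1]` is formaldehyde, made of C5, its two hydrogens and O1.

Which atom changes partners? O9 does: it passes from the three-membered ring to N4. O9-O1 breaks, O9-C5 breaks, and O1-C5 rises to a double bond.

One set of geometries, optimised at B3LYP-D3(BJ)/def2-SVP, serves both levels; reaction energies are differences between the separate, relaxed molecules of the two sides; electronic energies in the gas phase are used throughout. This step's reaction energy reads -31.8 kcal/mol at B3LYP/def2-SVP and -33.2 kcal/mol at B3LYP-D3(BJ)/def2-SVP: a shift of -1.4 kcal/mol. Among the 36 steps counted for this class, the shift has its median at -0.7 kcal/mol; -1.3 kcal/mol to -0.3 kcal/mol holds eight of ten; this step is among those counted and lies under that span. With a further step of this class in hand, the estimate of the reaction energy at B3LYP-D3(BJ)/def2-SVP is the value at B3LYP/def2-SVP less 0.7 kcal/mol, with a margin of 0.6 kcal/mol, as far as that span reaches from the median; such a margin covers the move from one level to the other and says nothing of the error left at the second; in this class the margin exceeds half of the median shift (0.6 kcal/mol against 0.7 kcal/mol): eight of ten counted steps shift the same way, by anything from -1.3 kcal/mol to -0.3 kcal/mol, so the rule gives the direction rather than the size. For this step the rule yields -31.8 kcal/mol less 0.7 kcal/mol, that is -32.5 kcal/mol; the value computed at B3LYP-D3(BJ)/def2-SVP is -33.2 kcal/mol; the two values lie 0.7 kcal/mol apart, outside the margin; taken over unchanged, the value at B3LYP/def2-SVP would lie 1.4 kcal/mol from the one at B3LYP-D3(BJ)/def2-SVP.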